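The task is to follow the reaction `C[CH:6]=[N+:1]=[N-:7].C/[N:2]=[CH:8]/CC(F)(F)F>>C[C@@H:6]1[N:1]=[N:7][N:2](C)[C@H:8]1CC(F)(F)F` along its path from the reactant end to the product end, and to say where its transition state lies and how high its barrier stands.

Two bonds have to be made: C6-C8 forms between the carbon of the diazo group and the imine carbon, and N7-N2 forms between the terminal nitrogen of the diazo group and the imine nitrogen. No drawn bond breaks: C6-N1 drops to a single bond, and C8-N2 drops to a single bond. N1-N7 is drawn double on both sides. The diazo group is the chain C6, N1, N7, and its two ends, C6 and N7, are the atoms that take up C8 and N2 of the imine. N1 stands between C6 and N7 in the reactant and in the product alike. In the reactant, N1 carries the formal positive charge and N7 the formal negative charge; in the drawn product both are neutral. C6 bears a methyl group and one hydrogen. N2 bears a methyl group, and C8 bears one hydrogen and a methylene that carries the trifluoromethyl group. The drawn product holds a ring of five atoms: C6, N1, N7, N2 and C8. C6 and C8 are stereocentres there.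

The step drawn here, read from left to right, is a 1,3-dipolar cycloaddition of a diazo compound to an imine.

For what comes next, energies are given in electronic energy at B3LYP-D3(BJ)/def2-SVP in the gas phase, unless something else is named, and a barrier is counted from the complex of the two partners. Likewise, by bond order is meant the Wiberg bond order in the IAO basis.

For the distances C6-C8 and N7-N2, 4% into the stretch of the path in which the bonds change, the electronic energy at B3LYP-D3(BJ)/def2-SVP in the gas phase stands at 8.1 kcal/mol above the complex of the two partners; C6-C8 is 2.59 Å long (bond order 0.08), N7-N2 is 2.60 Å long (0.05).

Where does the transition state lie? The transition state comes at 40% of the stretch of the path in which the bonds change. How far have the two forming bonds come there? The two forming bonds have made 35% of their change in bond order at the transition state, on average: by that measure (under 40% early, over 60% late) it is early; where it lies on the way, in per cent of the stretch, is another measure. How high is the barrier? The step has a barrier in electronic energy above the complex of the two partners at B3LYP-D3(BJ)/def2-SVP in the gas phase that comes to 18.3 kcal/mol. Beside it stands a barrier in electronic energy above the complex of the two partners at ωB97M-V/def2-TZVP//B3LYP-D3(BJ)/def2-SVP in the gas phase that comes to 20.0 kcal/mol.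

Along the path the bonds change in one stage. Past the transition state, the bonds to read are again C6-C8 and N7-N2. 48% into the stretch of the path in which the bonds change, the electronic energy at B3LYP-D3(BJ)/def2-SVP in the gas phase stands at 16.9 kcal/mol above the complex of the two partners; C6-C8 is 1.98 Å long (bond order 0.59), N7-N2 is 2.13 Å long (0.42).

The point at 48% of that stretch is not the path's end: its energy stands 41.1 kcal/mol above the minimum at the product end of the path. The calculation finds a -24.2 kcal/mol reaction energy in electronic energy between the minima at the two ends of the path at B3LYP-D3(BJ)/def2-SVP in the gas phase.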